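`C[N-:3][N+:6](=[CH2:7])/[CH:4]=N/N`

N3-C4 has to be made and C4-N6 has to be broken in this step: `C[N-:3][N+:6](=[CH2:7])/[CH:4]=N/N>>C[N:3](/[CH:4]=N/N)[N:6]=[CH2:7]`. By its class are meant the steps of two public data sets, computed anew, that share its pattern of bonds formed, broken and changed in order between the same elements.

The reactant has seven heavy atoms and no ring, and as drawn it carries two formal charges on neighbouring atoms: minus on N3, plus on N6. N3 bears a methyl group and has N6 as its other neighbour. N6 has three neighbours: N3, the methylene end C7 through a double bond, and C4 through a single bond. C4 is a carbon with one hydrogen. It has a double bond to an unlabelled nitrogen, and that nitrogen carries a terminal amino group.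

Reactant and product are isomers, with no atom gained or lost and no hydrogen changing place. The unit that moves is C4 with its two-nitrogen tail: it leaves N6 and ends up on N3, the neighbouring atom. The double bond from C4 to the unlabelled nitrogen and the single bond between the two tail nitrogens are drawn the same on both sides. The methyl group stays on N3, and N6 is drawn with its double bond to the methylene end on both sides.

New in the product is the single bond N3-C4, and the drawing has lost both formal charges. N3 is now neutral and bears the methyl group, N6 and C4. N6 is neutral as well, with two neighbours, N3 and C7.

Geometries from B3LYP-D3(BJ)/def2-SVP; on them electronic energies in the gas phase, barriers from the minimum at the reactant end of the path. This step's barrier reads 52.8 kcal/mol at B3LYP/def2-SVP and 53.2 kcal/mol at B3LYP-D3(BJ)/def2-SVP, a move by +0.4 kcal/mol. Over 59 steps of the class, computed alike, that change has a median of +0.3 kcal/mol; its middle eight tenths run from -0.6 kcal/mol to +0.7 kcal/mol: this step lies inside that span. Between B3LYP/def2-SVP and B3LYP-D3(BJ)/def2-SVP the class's median move is small, +0.3 kcal/mol: on a next step of this class computed alike it is the allowance that counts: 0.9 kcal/mol around the barrier at B3LYP/def2-SVP with the median added, as in eight of ten or more of these steps. For this step too the sum came within the allowance: 53.1 kcal/mol, 0.1 kcal/mol from its barrier at B3LYP-D3(BJ)/def2-SVP; without the median added the miss is 0.4 kcal/mol; this step is one of the 59 steps counted.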